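Two bonds have to be made and two broken in `[BH3-:8][NH3+:9].FC(F)[C:3](C1CCCC1)=[O:5]>>[BH2:8][NH2:9].FC(F)[C@H:3](C1CCCC1)[OH:5]`: H9-O5 and H8-C3 form, H9-N9 and B8-H8 break. The step drawn here, read from left to right, is a transfer of two hydrogens from an amine borane to a carbonyl group. In the amine borane `[BH3-:8][NH3+:9]`, H8 is bonded to boron B8 and H9 to nitrogen N9, and B8 and N9 are bonded to each other; as drawn, B8 carries a formal negative charge and N9 a formal positive charge. The carbonyl compound `[O:5]=[C:3](C(F)F)C1CCCC1` has a difluoromethyl group and a cyclopentyl ring on C3, and O5 is doubly bonded to C3. H8 has to travel from B8 to C3, and H9 from N9 to O5. C3 takes up H8 and O5 takes up H9, so C3-O5 drops to a single bond, and the alcohol `[OH:5][C@H:3](C(F)F)C1CCCC1` stands beside `BN`. In that alcohol, C3 carries four different groups. The structures leave open how high the climb is, where the transition state lies and whether the bonds change in concert or in sequence.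

Barriers are counted from the complex of the two partners; unless something else is named they are given in electronic energy, in the gas phase, at B3LYP-D3(BJ)/def2-SVP. By bond order is meant the Wiberg bond order in the IAO basis, by charge the IAO charge. The path runs in one stage. Where on the path does the transition state lie? The transition state comes at 42% of the stretch of the path in which the bonds change. Attention goes to the bonds of H9 and H8 at that point: 42% into the stretch of the path in which the bonds change, the electronic energy at B3LYP-D3(BJ)/def2-SVP in the gas phase stands at 6.5 kcal/mol above the complex of the two partners; H9-O5 is 1.42 Å long (bond order 0.25), H8-C3 is 1.41 Å long (0.39), H9-N9 is 1.12 Å long (0.64), B8-H8 is 1.36 Å long (0.53). How high is the barrier there? The calculation gives a barrier in electronic energy above the complex of the two partners at B3LYP-D3(BJ)/def2-SVP in the gas phase that comes to 6.5 kcal/mol. Beside it stands a barrier in electronic energy above the complex of the two partners at ωB97M-V/def2-TZVP//B3LYP-D3(BJ)/def2-SVP in the gas phase that comes to 9.9 kcal/mol. How far have the bond changes come at that point? Judged by how far the bond changes have come at the transition state, 35% on average (under 40% early, over 60% late), the transition state is early; the per cent of the stretch says where it lies on the way, which is another measure. How do the bonds that break compare with each other at the transition state? At the transition state, H9-N9 is less advanced than B8-H8. Do H9-O5 and H9-N9 change together, or one after the other? Along the path H9-O5 and H9-N9 change together. Where do the two bonds of H8 reach the midpoint of their change? H8-C3 reaches half of its change at 45% of the stretch of the path in which the bonds change, and B8-H8 reaches half of its change at 44% of that stretch.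

Then H9 and H8 are read once more: 75% into the stretch of the path in which the bonds change, the electronic energy at B3LYP-D3(BJ)/def2-SVP in the gas phase stands at 9.4 kcal/mol below the complex of the two partners; H9-O5 is 0.99 Å long (bond order 0.75), H8-C3 is 1.12 Å long (0.80), H9-N9 is 1.73 Å long (0.12), B8-H8 is 1.68 Å long (0.13). At 75% of that stretch the path is not yet at its end: the energy there lies 12.4 kcal/mol above the minimum at the product end of the path. The step has a reaction energy in electronic energy between the minima at the two ends of the path at B3LYP-D3(BJ)/def2-SVP in the gas phase that comes to -21.8 kcal/mol.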